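I start with the drawing. `CC(=O)[C@H:8]([C:6]#[CH:7])[O:4][S:9]C>>CC(=O)[CH:8]=[C:6]=[CH:7][S@@:9](C)=[O:4]` C8 carries an acetyl group, one hydrogen, the oxygen O4 and the alkyne carbon C6. O4 is bonded to S9, and S9 carries a methyl group. C7 is the terminal alkyne carbon, with one hydrogen.

Now the bonds. C7-S9 forms. C8-O4 breaks. C6-C8 rises to a double bond, and O4-S9 rises to a double bond. C7-C6 is drawn triple on the left and double on the right.

The step drawn here, read from left to right, is a [2,3]-sigmatropic rearrangement of a propargylic sulfenate to an allenyl sulfoxide.

At the saddle point the acetyl carbonyl group is s-cis to the developing C6-C8 double bond, and the reacting atoms form a ring of five atoms.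

How high should the climb be? The forecaster reasoned that the electrons would flow in a closed loop and that no charges would separate fully. It expected the acetyl group to lower the barrier, since the developing C6-C8 double bond could delocalize into the carbonyl. The forecaster argued that bending the alkyne carbons toward the allene geometry should cost energy. The forecaster expected a negative reaction energy from forming the sulfoxide and the conjugated allenyl ketone.

I need a convention now: unless the sentence names something else, read every energy as electronic energy at ωB97M-V/def2-TZVP on geometries from B3LYP-D3(BJ)/def2-SVP in the gas phase and every barrier as measured from the reactant at its lowest located minimum. I commit to the bare count first. The calculation reaches a barrier of 23.8 kcal/mol in electronic energy above the reactant at its lowest located minimum at ωB97M-V/def2-TZVP//B3LYP-D3(BJ)/def2-SVP in the gas phase.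

The blind forecast of 21.0 kcal/mol for the barrier in electronic energy above the reactant at its lowest located minimum at ωB97M-V/def2-TZVP//B3LYP-D3(BJ)/def2-SVP in the gas phase lies 2.8 kcal/mol under the calculated value.

Next I go through the kinds of energy, one at a time. Zero-point energy comes in with a barrier of 22.5 kcal/mol in electronic energy with zero-point energy above the reactant at its lowest located minimum at ωB97M-V/def2-TZVP//B3LYP-D3(BJ)/def2-SVP in the gas phase. Enthalpy gives a barrier of 22.2 kcal/mol in enthalpy above the reactant at its lowest located minimum at ωB97M-V/def2-TZVP//B3LYP-D3(BJ)/def2-SVP in the gas phase. Free energy brings a barrier of 23.7 kcal/mol in free energy (harmonic, 1 atm) above the reactant at its lowest located minimum at ωB97M-V/def2-TZVP//B3LYP-D3(BJ)/def2-SVP in the gas phase. Going from electronic energy to free energy (harmonic, 1 atm) at B3LYP-D3(BJ)/def2-SVP in the gas phase moves the barrier, counted from the reactant at its lowest located minimum, by 0.1 kcal/mol: the two values count as about the same. The treatment of low modes gives a barrier of 23.1 kcal/mol in free energy (low modes after Grimme, 1 atm) above the reactant at its lowest located minimum at ωB97M-V/def2-TZVP//B3LYP-D3(BJ)/def2-SVP in the gas phase.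

One more choice remains. For dissolved species the standard state is a reference concentration of unit molarity, in place of a reference pressure. With that reference I get a barrier of 23.7 kcal/mol in free energy (harmonic, 1 M) above the reactant at its lowest located minimum at ωB97M-V/def2-TZVP//B3LYP-D3(BJ)/def2-SVP in the gas phase. The low-mode version reads as a barrier of 23.1 kcal/mol in free energy (low modes after Grimme, 1 M) above the reactant at its lowest located minimum at ωB97M-V/def2-TZVP//B3LYP-D3(BJ)/def2-SVP in the gas phase.

Now the zero. I can also count from the minimum in which the path itself starts. That zero yields a barrier of 22.9 kcal/mol in electronic energy above the minimum at the reactant end of the path at ωB97M-V/def2-TZVP//B3LYP-D3(BJ)/def2-SVP in the gas phase.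

Where does the step lead? The step has a reaction energy of -7.7 kcal/mol in electronic energy between the reactant and the product, each at its lowest located minimum at ωB97M-V/def2-TZVP//B3LYP-D3(BJ)/def2-SVP in the gas phase.

The blind forecast of -19.0 kcal/mol for the reaction energy in electronic energy between the reactant and the product, each at its lowest located minimum at ωB97M-V/def2-TZVP//B3LYP-D3(BJ)/def2-SVP in the gas phase lies 11.3 kcal/mol under the calculated value.

The path has a reaction energy of -6.5 kcal/mol in electronic energy between the minima at the two ends of the path at ωB97M-V/def2-TZVP//B3LYP-D3(BJ)/def2-SVP in the gas phase.

The geometry method gives a reaction energy of 2.7 kcal/mol in electronic energy between the minima at the two ends of the path at B3LYP-D3(BJ)/def2-SVP in the gas phase.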